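The piperazine ring, the fused thiophene and pyrimidine rings and the ethyl group on the thiophene stay the same on both sides of the step, and that is where my answer to your question about what flips in this amide begins.

`CCc1cc2c(N3C[CH2:1][N:2]([C:4]([CH2:3][C:7](F)(F)F)=[O:5])[CH2:6]C3)ncnc2s1`

No bond forms or breaks: this is a rotation about the carbon-nitrogen bond of a tertiary amide. The moving part is C4-N2, where N2 belongs to the piperazine ring and holds the ring carbons C1 and C6. C4 carries the carbonyl oxygen O5 and also C3, a methylene bearing the trifluoromethyl carbon C7. Geometries and energies were computed with OrbMol v2, a neural network potential. The drawing leaves several questions open. Which ring carbon stands by O5 at each end? How far do the angles turn? What happens to C4-N2 and to the shape at N2 on the way up? Does the arm on C4 stay still? What does the whole turn cost?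

Take the ends first. At the outset C6 stands on the side of O5, and at the finish C1 does. C6 and C1 are alike in the drawing, so any gap between the ends comes from the shape of the rest. The dihedral angle O5-C4-N2-C6 is about 0° at the outset, 62° at the top and about 180° at the finish. The dihedral angle O5-C4-N2-C1 moves from about -175° through -61° at the top to about 0°.

Now look at the axis. At the top C4-N2 comes to 1.43 Å; it is 1.36 Å at the outset and 1.36 Å at the finish. C4-O5 reads 1.20 Å at the top, against 1.22 Å at the outset and 1.22 Å at the finish. The angle sum at N2 is 360° at the outset, about 330° at the top and 360° at the finish. The group joined through C4-C3 turns as well: the torsion angle N2-C4-C3-C7 reads 68° at the top, against about 85° at the outset and about -85° at the finish. The potential learned to reproduce ωB97M-V/def2-TZVPD energies and forces. At the top both groups on N2 lean toward O5, one on each face of the carbonyl plane.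

The scale is gas-phase electronic energy, and a barrier counts from the starting minimum, unless said otherwise. The path from the outset to the top climbs a barrier of 15.6 kcal/mol in electronic energy. Only one starting conformer was followed. The end lies at 0.4 kcal/mol in electronic energy against the start, which counts as level. The free energy of the step at 298 K comes to 0.3 kcal/mol. The climb itself costs 15.0 kcal/mol as the free energy of activation at 298 K (low modes after Grimme). A second saddle point, with the pyramid at nitrogen inverted, was not sought.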